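`[F:2][C:4][F:8].CC[C:3]#[C:1]c1ccc(C#N)cc1`

Can you walk me through what happens when this carbene meets this alkyne?

Gladly. Start with the drawing, and take the atoms one at a time. The carbene carbon is C4, and it carries two fluorine atoms, F2 and F8, and nothing else. The alkyne has two carbons joined by the triple bond, C3 and C1. C3 bears an ethyl group. C1 bears a benzene ring, and that ring has a cyano group in the para position. The two ends of the triple bond carry different groups.

Here is the whole change as drawn: `[F:2][C:4][F:8].CC[C:3]#[C:1]c1ccc(C#N)cc1>>CC[C:3]1=[C:1](c2ccc(C#N)cc2)[C@:4]1([F:2])[F:8]`. As drawn, from left to right, this step is an addition of a singlet carbene to an alkyne (a cyclopropene forms).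

Compare the two sides atom by atom. On the left C4 has bonds to F2 and F8 alone; on the right it is bonded to C3 and C1 as well. So two bonds form, C4-C3 and C4-C1. F2 and F8 sit on C4 on both sides. C3-C1 is drawn triple on the left and double on the right. The ethyl group stays on C3 and the benzene ring stays on C1. The drawn product holds a three-membered ring of carbon atoms.

What the drawing leaves open is the energy along the way and the place of the saddle point on the path. For that we turn to the calculation. A word on conventions: barriers are counted from the complex of the two partners; unless something else is named they are given in electronic energy, in the gas phase, at B3LYP-D3(BJ)/def2-SVP. The bond orders are of Wiberg's kind, in the IAO basis and the charges are IAO charges. The path runs in one stage.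

Now follow the path from the reactant end. Look at C4 and its distances to C3 and C1. 2% into the stretch of the path in which the bonds change, the electronic energy at B3LYP-D3(BJ)/def2-SVP in the gas phase stands at 2.8 kcal/mol above the complex of the two partners; C4-C3 is 2.80 Å long (bond order 0.07), C4-C1 is 2.63 Å long (0.07).

C4 is the atom to keep your eye on from here.

Where does the transition state lie? The transition state lies at 41% of the stretch of the path in which the bonds change.

And how high is that saddle point? In the calculation the climb to it comes out as a barrier of 7.3 kcal/mol in electronic energy above the complex of the two partners at B3LYP-D3(BJ)/def2-SVP in the gas phase. Right beside it stands a barrier of 11.5 kcal/mol in electronic energy above the complex of the two partners at ωB97M-V/def2-TZVP//B3LYP-D3(BJ)/def2-SVP in the gas phase.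

How far have the bond changes come there? Judged by how far the bond changes have come at the transition state, 31% on average (under 40% early, over 60% late), the transition state is early; the per cent of the stretch says where it lies on the way, which is another measure.

Now look again at C4-C3 and C4-C1. 48% into the stretch of the path in which the bonds change, the electronic energy at B3LYP-D3(BJ)/def2-SVP in the gas phase stands at 6.5 kcal/mol above the complex of the two partners; C4-C3 is 2.41 Å long (bond order 0.39), C4-C1 is 1.87 Å long (0.52).

The point at 48% of that stretch is not the path's end: its energy stands 56.8 kcal/mol above the minimum at the product end of the path. The step comes out with a reaction energy of -50.3 kcal/mol in electronic energy between the minima at the two ends of the path at B3LYP-D3(BJ)/def2-SVP in the gas phase.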